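Begin with the frontier orbital energies of the two molecules in this reaction: `O=[C:8]=[C:4](F)F.CC[C:1]#[C:6]CC>>CC[C:1]1=[C:6](CC)[C:4](F)(F)[C:8]1=O`. Partner A is `O=[C:8]=[C:4](F)F`, which bears C4 and C8, and partner B is `CC[C:1]#[C:6]CC`, which bears C1 and C6. Partner A has the HOMO of partner A at -6.6 eV at B3LYP-D3(BJ)/def2-SVP and the LUMO of partner A at -2.8 eV at B3LYP-D3(BJ)/def2-SVP. Partner B, on the other side of the board, has the HOMO of partner B at -6.7 eV at B3LYP-D3(BJ)/def2-SVP and the LUMO of partner B at 1.1 eV at B3LYP-D3(BJ)/def2-SVP. Which pair of orbitals do you look at, then, and which way can electrons go? The gap from the HOMO of partner A to the LUMO of partner B at B3LYP-D3(BJ)/def2-SVP, 7.7 eV, is larger than the gap from the HOMO of partner B to the LUMO of partner A at B3LYP-D3(BJ)/def2-SVP, 4.0 eV.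

As drawn, from left to right, this step is a [2+2] cycloaddition of a ketene with an alkyne to a cyclobutenone.

Now read the drawing. C4 carries two fluorines, C8 carries the oxygen, and C1 and C6 each carry an ethyl group. Two bonds form, C4-C6 and C8-C1. C4-C8 drops to a single bond, and C1-C6, drawn triple on the left, is drawn double on the right. The product is drawn with a four-membered ring. So you have three questions. What is the timing of the two new bonds? Which partner gives up charge on the way? What does it cost to bend each partner into shape?

Go to the saddle point, which has a single imaginary frequency of 258i cm-1. Measure the two new contacts there, and you find C4-C6 at 2.75 Å and C8-C1 at 1.94 Å at the transition state. The charges are IAO charges and the bond orders are of Wiberg's kind, in the IAO basis, at B3LYP-D3(BJ)/def2-SVP. How far has each come? C8-C1 has covered 34% of the way to its product bond order at the transition state, and C4-C6 has covered 7% of the way to its product bond order. The bonds that must give way stand at a C4-C8 bond order of 1.50 and a C1-C6 bond order of 2.38. And the sequence? Along the path C8-C1 changes before C4-C6. Where on the path does this point lie? This is an early transition state, and the path has a single stage.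

Next, the charge. Partner B has given up 0.28 e of charge at the transition state, and partner A has taken up 0.28 e of charge at the transition state.

Now you need energies, and a word on how they are counted: unless something else is named, an energy here is an electronic energy at ωB97M-V/def2-TZVP on geometries from B3LYP-D3(BJ)/def2-SVP in the gas phase and a barrier is counted from the complex of the two partners. What does the bending cost? The electronic distortion energy of partner B at B3LYP-D3(BJ)/def2-SVP in the gas phase, 2.8 kcal/mol, is smaller than that of partner A, 15.5 kcal/mol. Against that bill, the two partners meet with an electronic interaction energy of -20.1 kcal/mol between the two distorted partners at the transition state at B3LYP-D3(BJ)/def2-SVP in the gas phase. How high, then, is the climb from the complex? The calculation gives a barrier of 6.0 kcal/mol above the complex of the two partners, in electronic energy at ωB97M-V/def2-TZVP//B3LYP-D3(BJ)/def2-SVP in the gas phase. And where does the step end? You arrive at a -71.1 kcal/mol reaction energy between the minima at the two ends of the path, in electronic energy at ωB97M-V/def2-TZVP//B3LYP-D3(BJ)/def2-SVP in the gas phase.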